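`c1ccc([N+:4](=[CH2:1])[O-:6])cc1.FC(F)(F)[CH:8]=[CH2:2]>>FC(F)(F)[C@@H:8]1[O:6][N:4](c2ccccc2)[CH2:1][CH2:2]1`

`c1ccc([N+:4](=[CH2:1])[O-:6])cc1.O=C[CH:8]=[CH2:2]>>O=C[C@@H:8]1[O:6][N:4](c2ccccc2)[CH2:1][CH2:2]1`

The two reactions drawn here belong to one class: read from left to right, each is a 1,3-dipolar cycloaddition of a nitrone to an alkene.

The trifluoromethyl member and the formyl member start from the same nitrone. In this molecule the methylene carbon C1 is double-bonded to the positively charged nitrogen N4, which also carries a phenyl ring and the negatively charged oxygen O6. The alkene partner has the same core in both members: a terminal methylene carbon, C2, double-bonded to C8, which bears one hydrogen and one further group.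

The bond changes as drawn are common to both reactions. Two bonds form: C1-C2 joins the methylene end of the nitrone to the methylene end of the alkene, and O6-C8 joins the nitrone oxygen to the substituted alkene carbon. No bond is drawn as breaking outright. C1-N4 drops to a single bond, and C2-C8 drops to a single bond.

The one group that is changed stands on C8: a trifluoromethyl group in the trifluoromethyl member and a formyl group in the formyl member. It is bonded directly to a reacting atom, one that gains a bond to O6.

Each product is a saturated ring of five atoms, running O6, N4, C1, C2, C8. The phenyl ring remains on N4, the formal charges of the nitrone are gone, and the varied group remains on C8, now a stereocentre next to the ring oxygen.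

The zero of both barriers is the separated molecules; the energies at both levels rest on the geometries optimised at B3LYP-D3(BJ)/def2-SVP; no lower barrier is named where the two lie within 1.0 kcal/mol; electronic energy and the gas phase apply to every barrier here.

The trifluoromethyl member comes to a barrier of 6.7 kcal/mol at M06-2X/def2-TZVP, the formyl member to one of 5.0 kcal/mol: the two lie 1.7 kcal/mol apart, and the formyl member has the lower barrier.

At ωB97M-V/def2-TZVP, the trifluoromethyl member has a barrier of 6.4 kcal/mol and the formyl member one of 4.8 kcal/mol; between the two lies a gap of 1.6 kcal/mol, the formyl member being the lower.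

Going from M06-2X/def2-TZVP to ωB97M-V/def2-TZVP, the barrier of the trifluoromethyl member moves by -0.3 kcal/mol, that of the formyl member by -0.2 kcal/mol; taken as the formyl member's barrier less the trifluoromethyl member's, the gap is -1.7 kcal/mol at M06-2X/def2-TZVP and -1.6 kcal/mol at ωB97M-V/def2-TZVP, a move of 0.1 kcal/mol.

Over 268 counted pairs, made of 330 reactions of this class, a gap moves by 0.2 kcal/mol in the median where a barrier moves by 0.7 kcal/mol (sizes alone), and by 0.5 kcal/mol or less in eight pairs of ten; of the 170 pairs whose gap is called at M06-2X/def2-TZVP, the order at ωB97M-V/def2-TZVP is the same in 159, the reverse in none and too close to call in 11; this pair is one of those counted.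

For a further pair of this class, the gap at M06-2X/def2-TZVP stands for the gap at ωB97M-V/def2-TZVP, give or take 0.5 kcal/mol in eight cases of ten; a single barrier is another matter: its median move, 0.7 kcal/mol, is at least twice the gap's, 0.2 kcal/mol; how true either level is lies outside these numbers.

This pair's gap moves by 0.1 kcal/mol, within the allowance of 0.5 kcal/mol; the order of the two holds, with the formyl member the lower at M06-2X/def2-TZVP as at ωB97M-V/def2-TZVP.

How often such an estimate holds was counted on some computed cases of the class; for further cases it may hold less often.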